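`COC(=O)c1ccc([C-:6]([CH:5]=[CH2:7])[N+:4]#[C:3]C)cc1`

Which bonds have to be made and broken when C3 and C7 of this ylide end up joined?

Let us set the reaction down as drawn: `COC(=O)c1ccc([C-:6]([CH:5]=[CH2:7])[N+:4]#[C:3]C)cc1>>COC(=O)c1ccc([C:6]2=[CH:5][CH2:7][C:3](C)=[N:4]2)cc1`. As drawn, from left to right, this step is a 1,5-electrocyclisation of a C-vinyl nitrile ylide.

Start with the one bond that has to be made: C3-C7 forms. It joins the nitrile carbon C3, which carries a methyl group, to the terminal carbon C7 of the vinyl group, which carries two hydrogens. Nothing has to be broken outright: no atom leaves, and no two bonded atoms end up apart. The other changes are changes of bond order. C5-C7, a double bond in the ylide, drops to a single bond. C6-C5, a single bond in the ylide, rises to a double bond. C3-N4, a triple bond in the ylide, drops to a double bond. C6-N4 is drawn as a single bond on both sides of the arrow.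

Now look at what the ylide is. C6 is the carbon with the formal negative charge, and it has three neighbours: N4, C5 and a benzene ring. N4 carries the formal positive charge and stands between C6 and C3, so the chain C7, C5, C6, N4, C3 runs through five atoms and has a carbon at each end. C5 carries one hydrogen. The benzene ring bears a methyl ester group para to C6, and neither the ring nor the ester takes part in these bond changes.

The product is a neutral molecule with a new five-membered ring of four carbons and one nitrogen, closed by C3-C7. C6 bears the aryl group on that ring, C3 bears the methyl group, and C7 is now a ring methylene.

Both barriers count from the reactant at its lowest located minimum, at B3LYP-D3(BJ)/def2-SVP, with geometries and harmonic frequencies of that level, as an ideal gas at 298.15 K and 1 atm; in this class one molecule passes through the saddle point. A Gibbs free energy of activation adds to the electronic barrier the changes in zero-point energy, thermal enthalpy and, times minus the temperature, entropy. In electronic energy 11.6 kcal/mol, in free energy 12.7 kcal/mol: this reaction's correction comes to +1.1 kcal/mol. The entropy term alone comes to +2.3 kcal/mol: a single molecule keeps its translation and nearly all its rotation on the way to the saddle point. In the 66 reactions counted for this class the median correction is +0.7 kcal/mol, four in five from -0.2 kcal/mol to +1.0 kcal/mol; here it lies over that range. What to try on a further reaction of the class: add 0.7 kcal/mol, allow a margin of 0.9 kcal/mol; at least four cases in five stayed inside that. Here: 11.6 kcal/mol plus 0.7 kcal/mol makes 12.3 kcal/mol, against 12.7 kcal/mol computed: 0.4 kcal/mol apart, inside the margin; the margin is the longer of that range's two sides from the median, so a reaction beyond the end nearer the median can still lie inside it.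

How often such an estimate holds was counted on some computed cases of the class; for further cases it may hold less often.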